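Notes to self, reading the groups off the drawing `N[CH:5](/[CH:9]=[CH:2]\[NH2:7])[CH3:1]>>[H]/[N:7]=[CH:2]/[CH:9]=[CH:5]/N.[CH4:1]`: C5 carries an amino group, one hydrogen and the methyl carbon C1, and it is joined to C9; C2, at the other end of the double bond from C9, carries the amino nitrogen N7, and H7 is one of the two hydrogens on N7. The bonds that change in this step: a carbon-hydrogen bond forms, a carbon-carbon bond breaks, a hydrogen-nitrogen bond breaks, a carbon-carbon single bond becomes a double bond, a carbon-nitrogen single bond becomes a double bond and a carbon-carbon double bond becomes a single bond; the members of its class, steps that start from one molecule, drawn from a public data set and recomputed here, share this pattern. Of a structure only the changing bonds, and which of them have an atom in common, decide on membership; 9 non-hydrogen atoms is the largest member's size.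

The reactant `[CH3:1][CH:5](N)/[CH:9]=[CH:2]\[NH2:7]` is one open chain running C1, C5, C9, C2, N7, with its double bond at C2-C9 and with C5 and N7 drawn cis across that bond. One molecule goes in and two come out. N7-H7 breaks, C1-H7 forms and C1-C5 breaks, and C1 leaves carrying H7 as methane, `[CH4:1]`: C1 holds three hydrogens in the reactant, and H7 is its fourth. In the other fragment, `[H]/[N:7]=[CH:2]/[CH:9]=[CH:5]/N`, C2-N7 rises to a double bond, C2-C9 drops to a single bond and C9-C5 rises to a double bond, drawn trans; N7 now bears one hydrogen, C2 one hydrogen, and C5 its amino group and one hydrogen. At the saddle point C1, H7, N7, C2, C9 and C5 form a ring of six atoms.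

Barriers from the minimum at the reactant end of the path, in electronic energy, in the gas phase, on geometries optimised at B3LYP-D3(BJ)/def2-SVP. This step's barrier is 48.2 kcal/mol at B3LYP/def2-SVP and 47.3 kcal/mol at B3LYP-D3(BJ)/def2-SVP: it moves by -0.9 kcal/mol. Over 30 steps of the class, computed alike, that change has a median of -0.5 kcal/mol; its middle eight tenths run from -1.4 kcal/mol to 0.0 kcal/mol: this step lies inside that span. In the median the class hardly moves, by -0.5 kcal/mol: what matters is the allowance; take the barrier at B3LYP/def2-SVP of a next step computed alike and add the median of its class; the barrier at B3LYP-D3(BJ)/def2-SVP should lie within 0.9 kcal/mol of that: eight of ten or more of the counted steps lay inside. If nothing is added, this step's barrier at B3LYP/def2-SVP is 0.9 kcal/mol off the one at B3LYP-D3(BJ)/def2-SVP; once the median is added the distance is 0.4 kcal/mol (the sum: 47.7 kcal/mol): within the allowance. This step is one of the 30 steps counted. On the same geometries the more reliable ωB97M-V/def2-TZVP gives this step a barrier of 55.6 kcal/mol.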